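How close can a forecast from the bare structures come to the calculation for this step? Let us begin with what the forecaster could see: the structures, the bonds that change, the level and the medium. The numbers of the calculation stayed hidden from it.

The step is `C[C:7](=[CH2:8])[CH3:4].N/[N:5]=[CH:6]/N>>C[C:7]([CH2:8][N:5](N)[CH2:6]N)=[CH2:4]`. Partner A is `[CH2:8]=[C:7](C)[CH3:4]`, which bears H4, C4, C7 and C8, and partner B is `N/[CH:6]=[N:5]/N`, which bears N5 and C6. Partner A has C7 doubly bonded to the methylene end C8, and C7 also carries two methyl groups, one of them C4 with H4 on it. Partner B has a double bond between C6 and N5, and each of these two atoms bears an amino group. In the product the former H4 sits on C6 and C8 is bonded to N5. So C4-H4 breaks, while H4-C6 and C8-N5 form. C4-C7 rises to a double bond, and C7-C8 and C6-N5 drop to single bonds. H4, C4, C7, C8, N5 and C6 form a ring of six atoms in the transition state.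

The forecaster reasoned that all three bond changes would occur in one cyclic event. It expected the two amino groups to push electrons into the C6-N5 double bond. It thought that this would make partner B a poor acceptor for the alkene end of partner A. The forecaster reasoned that the stretch of C4-H4 would cost energy and that the poor match should add to that cost. From these costs the forecaster guessed a figure for the barrier. It pictured the hydrogen transfer as roughly symmetric. It guessed one length for the breaking C4-H4 and one for the forming H4-C6. It expected the transition state to stand central along the path.

Now to the calculation, beginning with the saddle point itself. It has a single imaginary frequency of 1308i cm-1, and the path has a single stage. Look at how that mode moves the atoms. Of the stretching of the three forming and breaking bonds in the imaginary mode, C4-H4 makes up 50%, and of the stretching of the three forming and breaking bonds in the imaginary mode, H4-C6 makes up 49%. For the bond to nitrogen, of the stretching of the three forming and breaking bonds in the imaginary mode, C8-N5 makes up 1%.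

Take the bond that breaks. The path starts with C4-H4 measuring 1.10 Å at the reactant end of the path and reaches C4-H4 measuring 1.45 Å at the transition state. The forecast of 1.40 Å for C4-H4 came out 0.05 Å too short, which counts as a hit.

On the receiving carbon the optimised structure has H4-C6 measuring 1.35 Å, and the path ends with H4-C6 measuring 1.11 Å at the product end of the path. The blind forecast of 1.38 Å for H4-C6 at the transition state came out 0.03 Å too long, which counts as a hit.

The bond between the two heavy ends shows C8-N5 measuring 2.06 Å, set against C8-N5 measuring 1.47 Å at the product end of the path.

Lengths alone leave the bonds hard to compare, so we add a second measure. For what comes next, by bond order is meant the Wiberg bond order in the IAO basis, by charge the IAO charge, at B3LYP-D3(BJ)/def2-SVP. The three bonds of the hydrogen transfer and the new link show a C4-H4 bond order of 0.42 at the transition state, an H4-C6 bond order of 0.50 and a C8-N5 bond order of 0.44. Around the ring the other three stand at a C4-C7 bond order of 1.36, a C7-C8 bond order of 1.43 and a C6-N5 bond order of 1.31.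

How far has each bond come? C4-H4 has covered 55% of the way to its product bond order, and H4-C6 has covered 54% of the way to its product bond order. C4-H4 and H4-C6 are about equally far along at the transition state. C8-N5 has covered 44% of the way to its product bond order at the transition state. The bond order of H4-C6 at the transition state, 0.50, is larger than that of C8-N5, 0.44. On average the three forming and breaking bonds stand at 51% of their change in bond order at the transition state, with a synchronicity of 0.93 at the transition state.

Where, then, does the saddle point stand along the path? The blind forecast that the transition state would be central holds: the saddle point is central.

Charges are best read in pairs. At the alkene end the calculation sets C8 with a charge of -0.34 e at the reactant end of the path beside C8 with a charge of -0.21 e at the transition state. On the nitrogen the pair is N5 with a charge of -0.26 e at the reactant end of the path and N5 with a charge of -0.19 e at the transition state. The moving hydrogen shows H4 with a charge of 0.15 e at the reactant end of the path, then H4 with a charge of 0.11 e at the transition state.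

Now the energies. Energies are given in electronic energy at ωB97M-V/def2-TZVP//B3LYP-D3(BJ)/def2-SVP in the gas phase, unless something else is named, and a barrier is counted from the complex of the two partners. The two molecules must pay for their new shapes. Partner A needs 44.4 kcal/mol of electronic energy to distort partner A into its transition-state shape at B3LYP-D3(BJ)/def2-SVP in the gas phase. Partner B needs 19.3 kcal/mol of electronic energy to distort partner B into its transition-state shape at B3LYP-D3(BJ)/def2-SVP in the gas phase. Once the two meet, the calculation has an electronic interaction energy of -20.4 kcal/mol between the two distorted partners at the transition state at B3LYP-D3(BJ)/def2-SVP in the gas phase. The whole step comes with a 4.3 kcal/mol reaction energy in electronic energy between the minima at the two ends of the path at ωB97M-V/def2-TZVP//B3LYP-D3(BJ)/def2-SVP in the gas phase.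

The height of the saddle point remains. The barrier in electronic energy above the complex of the two partners in the gas phase, always with the saddle point and the minima on both sides as optimised at B3LYP-D3(BJ)/def2-SVP, comes to 50.9 kcal/mol at B3LYP-D3(BJ)/def2-SVP, 55.5 kcal/mol at M06-2X/def2-TZVP and 57.1 kcal/mol at ωB97M-V/def2-TZVP. The blind forecast of 41.0 kcal/mol for the barrier in electronic energy above the complex of the two partners at ωB97M-V/def2-TZVP//B3LYP-D3(BJ)/def2-SVP in the gas phase came out 16.1 kcal/mol too low.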